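In `OC[c:5]1nc[cH:1][n:9][n:6]1.CCOC(=O)C[C:3]#[CH:8]>>CCOC(=O)C[c:3]1[cH:1]cn[c:5](CO)[cH:8]1.[N:9]#[N:6]`, C5-C8 and C1-C3 have to form, and C5-N6 and N9-C1 have to break. Partner A is `OC[c:5]1nc[cH:1][n:9][n:6]1`, which bears C1, C5, N6 and N9, and partner B is `[CH:8]#[C:3]CC(=O)OCC`, which bears C3 and C8. Partner A is a six-membered ring holding three nitrogen atoms, and the ring of the product holds one. Of the four reacting carbon atoms, C5 bears the hydroxymethyl group, C3 bears the methylene group attached to the ester, and C1 and C8 each bear a hydrogen atom. Each new bond thus joins a carbon bearing a substituent to a carbon bearing hydrogen. N6 and N9 are bonded to each other and leave as dinitrogen, while C8-C3, the triple bond of partner B, ends up as a ring bond of the product. How far apart are the reacting atoms at the saddle point, do the two new bonds keep pace, and what happens meanwhile to the two ring bonds that must break?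

The optimised transition state has 2.10 Å for C5-C8 and 2.21 Å for C1-C3 and 1.39 Å for C5-N6 and 1.38 Å for N9-C1 at the transition state. The two breaking ring bonds start from a C5-N6 distance of 1.33 Å at the reactant end of the path and an N9-C1 distance of 1.33 Å. How far has each bond come? In this account, bond orders are Wiberg bond orders in the IAO basis and charges are IAO charges, at B3LYP-D3(BJ)/def2-SVP. C5-C8 has made 27% of its change in bond order at the transition state, and C1-C3 has made 24% of its change in bond order. Over the whole course, along the path C5-C8 and C1-C3 change together. On the breaking side, C5-N6 has made 17% of its change in bond order at the transition state, and N9-C1 has made 16% of its change in bond order. Between the two sets of bonds, along the path C5-N6 lags behind C5-C8, and along the path N9-C1 lags behind C1-C3. For the remaining two bonds, the saddle point shows C8-C3 with a bond order of 2.43 at the transition state and N6-N9 with a bond order of 1.61.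

Which partner gives electrons to the other? The gap from the HOMO of partner B to the LUMO of partner A at B3LYP-D3(BJ)/def2-SVP, 4.8 eV, is smaller than the gap from the HOMO of partner A to the LUMO of partner B at B3LYP-D3(BJ)/def2-SVP, 6.9 eV. Partner B has given up 0.07 e of charge at the transition state, and partner A has taken up 0.07 e of charge at the transition state. Where does the saddle point lie between reactants and product? The four forming and breaking bonds have made 21% of their change in bond order on average at the transition state, and the saddle point is early. The path runs in two stages through a single transition state, with no minimum between them.

As drawn, from left to right, this step is a Diels-Alder reaction of a triazine or pyridazine with an alkyne in which dinitrogen leaves in the same kinetic step. From the saddle point the path followed at this level leads down to the aromatic ring and dinitrogen; at the bicyclic adduct's geometry, far below the saddle point, it crosses a nearly flat shelf, falling only a little, without stopping at a minimum: on this path cycloaddition and loss of dinitrogen are one step.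

What remains is the height of the step and the place where it ends. For these energies, unless the sentence names something else, read every energy as electronic energy with zero-point energy at ωB97X-D/def2-SVP on geometries from B3LYP-D3(BJ)/def2-SVP in the gas phase and every barrier as measured from the complex of the two partners. The climb to the saddle point comes out as a 29.8 kcal/mol barrier above the complex of the two partners, in electronic energy with zero-point energy at ωB97X-D/def2-SVP//B3LYP-D3(BJ)/def2-SVP in the gas phase. The step ends with a -92.1 kcal/mol reaction energy between the minima at the two ends of the path, in electronic energy with zero-point energy at ωB97X-D/def2-SVP//B3LYP-D3(BJ)/def2-SVP in the gas phase.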